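`O=[C:6]1[C@@H:5]2[CH:11]=[C:2](c3ccccc3)[C@H:7]([O:4]1)[CH:1]=[C:9]2C(F)F`

A: On C5 sits the carbonyl carbon C6, and on C7 sits the ring oxygen O4. The difluoromethyl group stands on C9, next to C5, and the phenyl group stands on C2, next to C7.

B: Write out the whole step.

A: `O=[C:6]1[C@@H:5]2[CH:11]=[C:2](c3ccccc3)[C@H:7]([O:4]1)[CH:1]=[C:9]2C(F)F>>O=[C:6]=[O:4].FC(F)[c:9]1[cH:5][cH:11][c:2](-c2ccccc2)[cH:7][cH:1]1`

B: What has to break?

A: C5-C6 breaks and C7-O4 breaks. C6 leaves with O4 and its carbonyl oxygen as carbon dioxide. The carbon ring C5, C11, C2, C7, C1, C9 has two double bonds as drawn and ends as a benzene ring carrying both groups.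

B: What kind of step is that?

A: The step drawn here, read from left to right, is a retro-Diels-Alder loss of carbon dioxide from the bicyclic adduct of a 2-pyrone and an alkyne.

B: What would one expect from the structures alone?

A: The forecaster reasoned that forming a benzene ring and releasing carbon dioxide should make the step run downhill on the electronic surface. The forecaster thought that the growing benzene ring should ease the transition state. It also reasoned that two bonds would have to stretch at once, and that the carbon-oxygen bond should break less readily than a carbon-carbon bond.

B: How high is the climb, then?

A: What follows is electronic energy at ωB97M-V/def2-TZVP on geometries from B3LYP-D3(BJ)/def2-SVP in the gas phase wherever nothing else is named, with each barrier counted from the reactant at its lowest located minimum. The climb to the saddle point comes out as a 20.5 kcal/mol barrier in electronic energy above the reactant at its lowest located minimum at ωB97M-V/def2-TZVP//B3LYP-D3(BJ)/def2-SVP in the gas phase. The blind forecast of 30.0 kcal/mol for the barrier in electronic energy above the reactant at its lowest located minimum at ωB97M-V/def2-TZVP//B3LYP-D3(BJ)/def2-SVP in the gas phase was 9.5 kcal/mol too high.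

B: And once vibrations enter?

A: Zero-point energy is the vibrational energy that a molecule keeps even in its lowest vibrational state. With it, the calculation has an 18.7 kcal/mol barrier in electronic energy with zero-point energy above the reactant at its lowest located minimum at ωB97M-V/def2-TZVP//B3LYP-D3(BJ)/def2-SVP in the gas phase. Next comes an 18.8 kcal/mol barrier in enthalpy above the reactant at its lowest located minimum at ωB97M-V/def2-TZVP//B3LYP-D3(BJ)/def2-SVP in the gas phase.

B: What about free energy?

A: The calculation brings an 18.4 kcal/mol barrier in free energy (harmonic, 1 atm) above the reactant at its lowest located minimum at ωB97M-V/def2-TZVP//B3LYP-D3(BJ)/def2-SVP in the gas phase. The other standard state has an 18.4 kcal/mol barrier in free energy (harmonic, 1 M) above the reactant at its lowest located minimum at ωB97M-V/def2-TZVP//B3LYP-D3(BJ)/def2-SVP in the gas phase.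

B: And the treatment of low modes?

A: It yields an 18.5 kcal/mol barrier in free energy (low modes after Grimme, 1 atm) above the reactant at its lowest located minimum at ωB97M-V/def2-TZVP//B3LYP-D3(BJ)/def2-SVP in the gas phase. In the other standard state there stands an 18.5 kcal/mol barrier in free energy (low modes after Grimme, 1 M) above the reactant at its lowest located minimum at ωB97M-V/def2-TZVP//B3LYP-D3(BJ)/def2-SVP in the gas phase.

B: Where else can the count start?

A: The path has its own end point on the reactant side. Its climb comes out as a 19.9 kcal/mol barrier in electronic energy above the minimum at the reactant end of the path at ωB97M-V/def2-TZVP//B3LYP-D3(BJ)/def2-SVP in the gas phase.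

B: Where does the step lead?

A: The path shows a reaction energy of -47.3 kcal/mol in electronic energy between the minima at the two ends of the path at ωB97M-V/def2-TZVP//B3LYP-D3(BJ)/def2-SVP in the gas phase. Its two ends also show a reaction energy of -52.4 kcal/mol in electronic energy between the minima at the two ends of the path at B3LYP-D3(BJ)/def2-SVP in the gas phase. The separated products show a reaction energy of -42.9 kcal/mol in electronic energy between the separate, relaxed molecules of the two sides at ωB97M-V/def2-TZVP//B3LYP-D3(BJ)/def2-SVP in the gas phase. The blind forecast of -45.0 kcal/mol for the reaction energy in electronic energy between the separate, relaxed molecules of the two sides at ωB97M-V/def2-TZVP//B3LYP-D3(BJ)/def2-SVP in the gas phase was 2.1 kcal/mol too low.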